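Student: What does this nitrone do with propyne, and which atoms end up bonded to which?

Tutor: The drawing is `C/[N+:5]([O-:6])=[CH:9]/c1ccc(F)cc1.C[C:3]#[CH:8]>>C[N:5]1[O:6][CH:8]=[C:3](C)[C@H:9]1c1ccc(F)cc1`, and in it a methyl group sits on N5, a para-fluorophenyl group on C9, and a methyl group on C3 of the alkyne. The step drawn here, read from left to right, is a 1,3-dipolar cycloaddition of a nitrone to an alkyne. In the nitrone, N5 bears a formal positive charge, O6 beside it bears a formal negative charge, and N5 is double-bonded to C9, which also bears one hydrogen. In propyne, C3 and C8 are joined by a triple bond, and C8 is the terminal carbon with one hydrogen. C9-C3 forms, joining the aryl-bearing carbon to the methyl-bearing alkyne carbon. O6-C8 forms, joining the negatively charged oxygen to the terminal carbon. C9-N5 drops to a single bond, and C3-C8 drops to a double bond. The product is a five-membered ring of N5, O6, C8, C3 and C9, uncharged as drawn, with C9 a stereocentre of defined configuration.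

Barriers are told in electronic energy, at B3LYP-D3(BJ)/def2-SVP; every structure stays as optimised in the gas phase; a solvent model changes the energy alone; the zero of every barrier is the separated molecules. This step has a barrier of 13.5 kcal/mol in the gas phase and one of 15.6 kcal/mol in a conductor-like polarizable continuum model of toluene; that makes a shift of +2.1 kcal/mol. Taking the 474 counted steps of the class together, the same change of medium shifts the barrier by +2.1 kcal/mol in the median, and by +1.3 kcal/mol to +2.7 kcal/mol in eight of ten; this step is one of the counted; it lies within that span. Turning to a further step of this class, add 2.1 kcal/mol to its barrier in the gas phase to estimate the one in the conductor-like model of toluene, plus or minus 0.8 kcal/mol, the farthest that the span runs from its median; no error of a continuum model is in that margin, only the spread of the shift. For the step at hand, 13.5 kcal/mol plus 2.1 kcal/mol gives 15.6 kcal/mol, the very value computed in the conductor-like model of toluene, to the tenth; the barrier in the gas phase, left as it is, lies 2.1 kcal/mol from the value computed in the conductor-like model of toluene.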